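Bonds to make and break in `C/[C:1]([CH3:2])=[CH:7]/[N-:4][N+:8]#[C:10]c1ccccc1F>>C[C:1](=[CH2:2])/[CH:7]=[N:4]\[N:8]=[CH:10]\c1ccccc1F`: H2-C10 forms and H2-C2 breaks. So one hydrogen, H2, leaves the methyl carbon C2 and ends up on C10, the carbon that carries the fluorinated benzene ring. Reading the labels along the chain: C2 is bonded to C1, C1 is double-bonded to C7, C7 is joined to N4, N4 to N8, and N8 to C10. That makes six atoms from the carbon that gives up H2 to the carbon that takes it. C1 also carries a second methyl group. Formal charges on the left: minus on N4, plus on N8. The right-hand side has none. The multiple bonds move along the chain as well: C2-C1 rises to a double bond, C7-N4 rises to a double bond, C1-C7 drops to a single bond, and N8-C10 is drawn triple on the left and double on the right.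

The step drawn here, read from left to right, is a [1,6] shift of hydrogen from a methyl group, cis to the dipole on the far carbon of the vinyl group, to the nitrile carbon of an N-vinyl nitrile imine, giving an azine. This shift is one of two rival steps of this nitrile imine, and this record does not show it to beat the other, ring closure to a 4H-pyrazole.

Note for later: the saddle point and the minima on both sides were optimised at B3LYP-D3(BJ)/def2-SVP, and every other level here is a single point on those geometries. Open questions: how high is the saddle point above the reactant, how far does that number differ from level to level, and where does the product end up?

Unless something else is named, an energy here is an electronic energy at B3LYP-D3(BJ)/def2-SVP in the gas phase and a barrier is counted from the reactant at its lowest located minimum. Moving H2 from C2 to C10 faces a barrier that comes to 24.9 kcal/mol in electronic energy above the reactant at its lowest located minimum at B3LYP-D3(BJ)/def2-SVP in the gas phase. A single point that swaps the basis set gives a barrier that comes to 25.7 kcal/mol in electronic energy above the reactant at its lowest located minimum at B3LYP-D3(BJ)/def2-TZVP//B3LYP-D3(BJ)/def2-SVP in the gas phase. One that swaps the functional and keeps the basis set gives a barrier that comes to 24.5 kcal/mol in electronic energy above the reactant at its lowest located minimum at PBE0-D3(BJ)/def2-SVP//B3LYP-D3(BJ)/def2-SVP in the gas phase.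

Now the product end, from `CC(C)=C[N-][N+]#Cc1ccccc1F` to `C=C(C)/C=N\N=C\c1ccccc1F`. The calculation finds a reaction energy of -20.3 kcal/mol in electronic energy between the reactant and the product, each at its lowest located minimum at B3LYP-D3(BJ)/def2-SVP in the gas phase. The single point with the other basis set has a reaction energy of -21.4 kcal/mol in electronic energy between the reactant and the product, each at its lowest located minimum at B3LYP-D3(BJ)/def2-TZVP//B3LYP-D3(BJ)/def2-SVP in the gas phase. The one with the other functional has a reaction energy of -18.9 kcal/mol in electronic energy between the reactant and the product, each at its lowest located minimum at PBE0-D3(BJ)/def2-SVP//B3LYP-D3(BJ)/def2-SVP in the gas phase.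

Last item for these notes: the barrier at each single point, set against the geometry's own level. Going from B3LYP-D3(BJ)/def2-SVP to B3LYP-D3(BJ)/def2-TZVP//B3LYP-D3(BJ)/def2-SVP, in electronic energy in the gas phase, moves the barrier, counted from the reactant at its lowest located minimum, by 0.8 kcal/mol: the two values count as about the same. For the other single point, going from B3LYP-D3(BJ)/def2-SVP to PBE0-D3(BJ)/def2-SVP//B3LYP-D3(BJ)/def2-SVP, in electronic energy in the gas phase, moves the barrier, counted from the reactant at its lowest located minimum, by 0.4 kcal/mol: the two values count as about the same.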